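What bonds have to be made and broken in `CC(C)c1ccccc1-[n:5]1[n:3][n:6][c:7](C)[n:9]1>>CC(C)c1ccccc1[N-:5][N+:9]#[C:7]C.[N:6]#[N:3]`? C7-N6 breaks, N5-N3 breaks, and no new bond is drawn between atoms that were apart. Look at the structures for what that does. The ring of `C[c:7]1[n:6][n:3][n:5](-c2ccccc2C(C)C)[n:9]1` has five atoms, N5, N3, N6, C7 and N9 in that order around it. N5 carries the benzene ring with its isopropyl group, and C7 carries the methyl group. In `C[C:7]#[N+:9][N-:5]c1ccccc1C(C)C`, N5 bears a negative charge, N9 bears a positive one, and C7-N9 is drawn as a triple bond. N3 and N6 leave as `[N:6]#[N:3]`, with N3-N6 drawn as a triple bond too.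

The step drawn here, read from left to right, is a loss of dinitrogen from a 2-substituted tetrazole to a nitrile imine.

A barrier is always a barrier at some level, so the sceptic asks which one. The saddle point and the minima on both sides were optimised at B3LYP-D3(BJ)/def2-SVP, the geometry's own level. The two other levels, M06-2X/6-311+G(d,p) and ωB97X-D/6-311+G(d,p), are single points on those geometries. Two things are open. How far does the barrier differ when those geometries are taken to another level? And how high does it stand at each? Before a number enters, the ground has to be fixed: the setting, unless another is named: electronic energy, B3LYP-D3(BJ)/def2-SVP, the gas phase, with a barrier measured from the reactant at its lowest located minimum.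

What does the move to the first of the other levels do? In electronic energy in the gas phase, the change from B3LYP-D3(BJ)/def2-SVP to M06-2X/6-311+G(d,p)//B3LYP-D3(BJ)/def2-SVP raises the barrier, counted from the reactant at its lowest located minimum, by 6.6 kcal/mol. And the move to the second? In electronic energy in the gas phase, the change from B3LYP-D3(BJ)/def2-SVP to ωB97X-D/6-311+G(d,p)//B3LYP-D3(BJ)/def2-SVP raises the barrier, counted from the reactant at its lowest located minimum, by 8.1 kcal/mol.

With both shifts known, what do the barriers themselves amount to? On the geometries optimised at B3LYP-D3(BJ)/def2-SVP, the saddle point's and those of the minima on both sides, the barrier in electronic energy above the reactant at its lowest located minimum in the gas phase comes to 36.5 kcal/mol at B3LYP-D3(BJ)/def2-SVP, 43.1 kcal/mol at M06-2X/6-311+G(d,p) and 44.6 kcal/mol at ωB97X-D/6-311+G(d,p).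

One question remains: what does the whole step cost from one end to the other? The geometry's own level gives a reaction energy of 19.4 kcal/mol at B3LYP-D3(BJ)/def2-SVP in the gas phase, in electronic energy, between the separate, relaxed molecules of the two sides. The first of the other levels has a reaction energy of 18.1 kcal/mol at M06-2X/6-311+G(d,p)//B3LYP-D3(BJ)/def2-SVP in the gas phase, in electronic energy, between the separate, relaxed molecules of the two sides. For the second, the calculation arrives at a reaction energy of 22.3 kcal/mol at ωB97X-D/6-311+G(d,p)//B3LYP-D3(BJ)/def2-SVP in the gas phase, in electronic energy, between the separate, relaxed molecules of the two sides.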